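For the step `FC(F)(F)[C:8]#[N+:7][O-:5].O=C1CCC[CH:1]=[C:2]1Cl>>O=C1CCC[C@@H:1]2[C:8](C(F)(F)F)=[N:7][O:5][C@:2]12Cl`, which bonds change between the labelled atoms, and what does its barrier come to in two kinds of calculation?

In the nitrile oxide `FC(F)(F)[C:8]#[N+:7][O-:5]` a trifluoromethyl group sits on C8, and C8 is joined by a triple bond to N7, which carries a formal positive charge and bears O5 with a formal negative charge. In `O=C1CCC[CH:1]=[C:2]1Cl` a chlorine sits on C2 and a hydrogen on C1, the two carbons of the double bond in a six-membered ring. C2 is also joined to the ketone carbon of that ring, and C1 to a ring methylene group. As drawn, from left to right, this step is a 1,3-dipolar cycloaddition of a nitrile oxide to an alkene.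

The reacting atoms are C8 and O5 at the two ends of the nitrile oxide, and C1 and C2 of the alkene. The carbon with the trifluoromethyl group pairs with the carbon that bears hydrogen: the bond C8-C1 forms. The oxygen pairs with the carbon that bears chlorine: the bond O5-C2 forms. C8-N7 drops to a double bond, and C1-C2 drops to a single bond. O5 stays attached to N7. The ketone group and the three ring methylene groups carry no changed bond.

In the product `O=C1CCC[C@@H:1]2[C:8](C(F)(F)F)=[N:7][O:5][C@:2]12Cl` a new ring runs through C1, C2, O5, N7 and C8, and it shares C1-C2 with the six-membered ring. C2 now bears chlorine and O5, C1 bears hydrogen and C8, and the formal charges are gone.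

Electronic energies in the gas phase, barriers from the separated molecules; both levels on geometries from B3LYP-D3(BJ)/def2-SVP.

16.0 kcal/mol at M06-2X/def2-TZVP, 13.2 kcal/mol at ωB97M-V/def2-TZVP: this step's barrier moves by -2.8 kcal/mol between the two.

The 1,453 steps of its class computed alike show -3.1 kcal/mol in the median for that change, eight of ten between -3.7 kcal/mol and -2.2 kcal/mol: this step lies inside that span.

The barrier at M06-2X/def2-TZVP with the class's median added came within 0.9 kcal/mol of the barrier at ωB97M-V/def2-TZVP in eight of ten or more of these steps: allow for as much on a next step of the class.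

On this step itself 16.0 kcal/mol with the median added gives 12.9 kcal/mol, 0.3 kcal/mol from the 13.2 kcal/mol at ωB97M-V/def2-TZVP: within that allowance.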